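In `CCC[C:5]#[N+:9][S-:8].c1cc([CH:6]=[CH2:2])cs1>>CCC[C:5]1=[N:9][S:8][CH2:2][C@@H:6]1c1ccsc1`, a propyl chain sits on C5 of the first reactant, and a thiophene ring sits on C6 of the second, attached through a ring carbon that is not next to the ring sulfur.

As drawn, from left to right, this step is a 1,3-dipolar cycloaddition of a nitrile sulfide to an alkene.

The first reactant, `CCC[C:5]#[N+:9][S-:8]`, is an open chain of three reacting atoms: C5 is triple-bonded to N9, which carries a formal plus charge, and N9 is bonded to the terminal S8, which carries a formal minus charge. S8 is a different atom from the sulfur of the thiophene ring. The second reactant, `[CH2:2]=[CH:6]c1ccsc1`, has its double bond between C6, which bears one hydrogen as well as the thiophene ring, and C2, a methylene end.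

The product, `CCC[C:5]1=[N:9][S:8][CH2:2][C@@H:6]1c1ccsc1`, is one neutral molecule with no formal charges, built around a new five-membered ring that holds one nitrogen, one sulfur and three carbons. Two bonds are new on the product side: C5-C6 joins the propyl-bearing carbon to the thiophene-bearing carbon, and S8-C2 joins the terminal sulfur to the methylene end. C6-C2 drops to a single bond. C5-N9, drawn triple in the first reactant, is drawn double in the product. C6 is a stereocentre in the product, drawn with one definite configuration.

In this class two molecules become one; a reaction energy here is the product side's energy less the reactant side's, taken between the separate, relaxed molecules of the two sides; a single level serves throughout, B3LYP-D3(BJ)/def2-SVP in the gas phase, for geometries and harmonic frequencies too. This step's reaction energy: -41.8 kcal/mol in electronic energy, -38.3 kcal/mol with zero-point energy; the correction is +3.5 kcal/mol. Zero-point energy is what vibrations hold even at absolute zero; one molecule made from two has more vibrations than the two had together. Over 22,029 computed steps of every class in which two molecules become one (up to 28 non-hydrogen atoms), around a median of +4.5 kcal/mol, four in five of the corrections lie from +3.4 kcal/mol to +5.6 kcal/mol; a step of an unknown class can go by this: add 4.5 kcal/mol to its electronic reaction energy, give or take 1.1 kcal/mol. That count is mostly of cycloadditions, though, and a whole class of any kind can lie outside its margin. Narrowed to this class (792 counted steps) the median correction is +3.8 kcal/mol and four in five fall between +3.3 kcal/mol and +4.6 kcal/mol; the step told here stands inside that range. The class's rule gives a further step's reaction energy with zero-point energy as its electronic reaction energy plus 3.8 kcal/mol, give or take 0.8 kcal/mol, as far as that range reaches from the median; what the margin covers is the correction's spread, not the error of a reaction energy. On this step the coarser rule gives -37.3 kcal/mol against -38.3 kcal/mol computed: 1.0 kcal/mol apart, inside the coarser rule's margin of 1.1 kcal/mol. With the class's median instead, -41.8 kcal/mol plus 3.8 kcal/mol makes -38.0 kcal/mol, 0.3 kcal/mol away from the computed -38.3 kcal/mol, inside the class's margin of 0.8 kcal/mol; on this step the class's rule is the closer of the two. With the geometries unchanged, a better level, ωB97M-V/def2-TZVP, gives this step an electronic reaction energy of -49.2 kcal/mol.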